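For the reaction `Fc1c(F)c(F)c(/[CH:6]=[O+:9]/[BH3-:3])c(F)c1F>>Fc1c(F)c(F)c([CH2:6][O:9][BH2:3])c(F)c1F`, which bonds must be made and broken, and what barrier does the calculation give for this step among others of its class?

The bond to be made is H3-C6, and the bond to be broken is B3-H3. The step drawn here, read from left to right, is a hydride shift from boron to carbon in the Lewis adduct of a borane and a carbonyl compound.

In the reactant, the carbonyl compound is pentafluorobenzaldehyde, and the borane is bound through B3 to the carbonyl oxygen, O9. B3 carries three hydrogens, one of them H3, and bears a formal negative charge as drawn. O9 bears a formal positive charge and has a single bond to B3 and a double bond to C6. C6 carries one hydrogen and the aryl group. That aryl group is a six-membered carbon ring: one ring carbon bears the side chain, and each of the other five bears a fluorine. The ring and its fluorines stand unchanged on both sides of the arrow.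

The reacting atoms form a connected chain as drawn: H3 on B3, B3 on O9, and O9 on C6. H3 therefore has to pass from one end of this chain to the other. As H3-C6 forms and B3-H3 breaks, C6-O9 drops to a single bond. B3-O9 is drawn as a single bond on both sides of the arrow.

The product is a neutral molecule with both formal charges gone. C6 now bears two hydrogens, one of them the former H3, O9 has two single bonds, and B3 keeps two hydrogens.

Counted from the reactant at its lowest located minimum: electronic energies, gas phase, geometries from B3LYP-D3(BJ)/def2-SVP throughout. The barrier of this step: 16.2 kcal/mol at B3LYP/def2-SVP; 15.4 kcal/mol at B3LYP-D3(BJ)/def2-SVP; the move, -0.8 kcal/mol. Its class, 120 steps computed alike, has a median of -1.0 kcal/mol for that change, with eight of ten from -1.9 kcal/mol to -0.5 kcal/mol: this step lies inside that span. Add the class's median to a barrier at B3LYP/def2-SVP: in eight of ten or more of these steps the sum lay within 0.9 kcal/mol of the barrier at B3LYP-D3(BJ)/def2-SVP; on a next step of the class allow for as much. On this step itself 16.2 kcal/mol with the median added gives 15.2 kcal/mol, 0.2 kcal/mol from the 15.4 kcal/mol at B3LYP-D3(BJ)/def2-SVP: within that allowance; with nothing added the two barriers lie 0.8 kcal/mol apart; this step is itself among the 120 steps counted.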